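What can be read off the drawings before any energy is known? One member is `FC(F)(F)[C:9]([CH:2]=[CH2:1])=[CH2:3].CN(C)C(=O)C[CH:6]=[O:5]>>CN(C)C(=O)C[C@H:6]1[CH2:1][CH:2]=[C:9](C(F)(F)F)[CH2:3][O:5]1`, and the other is `FC(F)(F)[C:9]([CH:2]=[CH2:1])=[CH2:3].Fc1cccc(C[CH:6]=[O:5])c1>>Fc1cccc(C[C@H:6]2[CH2:1][CH:2]=[C:9](C(F)(F)F)[CH2:3][O:5]2)c1`. In each, the diene `FC(F)(F)[C:9]([CH:2]=[CH2:1])=[CH2:3]` carries the trifluoromethyl group on C9, an inner carbon that gains no new bond, and C1 and C3 are its methylene ends. The aldehyde carbon C6 and its oxygen O5 are the other pair of reacting atoms. The bonds that must form are C1-C6 and C3-O5, and they close a ring of six atoms. As drawn, C6-O5, C1-C2 and C9-C3 each drop to a single bond, and C2-C9 rises to a double bond.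

What differs between the members? Only the group on the methylene next to C6: dimethylcarbamoyl in one, 3-fluorophenyl in the other. That group sits on no atom that gains or loses a bond, and it stands one carbon removed from C6.

What should such a change do? The forecaster reasoned that the dimethylcarbamoyl group should withdraw electrons more strongly than the 3-fluorophenyl group, and that this pull should lower the empty orbital of the aldehyde. It also argued that the amide's carbonyl oxygen could sit near a positively polarised C6 and stabilise the transition state through space, and that the aryl ring could do this less well. The forecaster expected the dimethylcarbamoyl member to have the lower barrier, and it guessed a size for the gap.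

Here the level is ωB97M-V/def2-TZVP//B3LYP-D3(BJ)/def2-SVP in the gas phase, energies are told in electronic energy and a barrier is measured from the separated molecules, save where something else is named. Each member's transition state is the exo one; the endo paths are not compared here. Concerning the direction, the blind forecast that the dimethylcarbamoyl member would have the lower barrier holds: the barrier in electronic energy above the separated molecules at ωB97M-V/def2-TZVP//B3LYP-D3(BJ)/def2-SVP in the gas phase for the 3-fluorophenyl member, 23.1 kcal/mol, is higher than that for the dimethylcarbamoyl member, 21.5 kcal/mol. The blind forecast of 1.5 kcal/mol for the gap by which the dimethylcarbamoyl member would lie below the other, both barriers taken in electronic energy above the separated molecules at ωB97M-V/def2-TZVP//B3LYP-D3(BJ)/def2-SVP in the gas phase, came out 0.1 kcal/mol too small, which counts as a hit. With the 3-fluorophenyl group in place of the dimethylcarbamoyl group, the barrier in electronic energy above the separated molecules at ωB97M-V/def2-TZVP//B3LYP-D3(BJ)/def2-SVP in the gas phase of the 3-fluorophenyl member lies 1.6 kcal/mol above that of the dimethylcarbamoyl member.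

What has to be known next is the transition state of each member. The forming bond at C6 is C1-C6, and the one at O5 is C3-O5. How far has each come in either member, and what charge sits on their atoms? By bond order is meant the Wiberg bond order in the IAO basis, by charge the IAO charge, at B3LYP-D3(BJ)/def2-SVP. The two members are about the same in the mean share of their change in bond order that the two forming bonds have made, the charge on C1, the charge on C3, the charge on C6, the charge on O5 and the synchronicity, all at the transition state.

Where does the saddle point stand on the path? The transition state is central in both members.

And where does the step end? The product is `CN(C)C(=O)C[C@H]1CC=C(C(F)(F)F)CO1` in one member and `Fc1cccc(C[C@H]2CC=C(C(F)(F)F)CO2)c1` in the other. The reaction energy in electronic energy between the separate, relaxed molecules of the two sides at ωB97M-V/def2-TZVP//B3LYP-D3(BJ)/def2-SVP in the gas phase for the dimethylcarbamoyl member, -31.7 kcal/mol, and that for the 3-fluorophenyl member, -30.9 kcal/mol, are about the same.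

One check remains: how far does the effect on the barrier hang on the level? The barrier in electronic energy above the separated molecules at B3LYP-D3(BJ)/def2-SVP in the gas phase for the 3-fluorophenyl member, 17.1 kcal/mol, is higher than that for the dimethylcarbamoyl member, 15.3 kcal/mol.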